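`C=C/[CH:1]=[N+:4](/C)[CH2-:7].CO[C:2]#[CH:5]>>C=C[C@@H:1]1[N:4](C)[CH2:7][CH:5]=[C:2]1OC`

`C=C/[CH:1]=[N+:4](/C)[CH2-:7].C1CC1[C:2]#[CH:5]>>C=C[C@H:1]1[N:4](C)[CH2:7][CH:5]=[C:2]1C1CC1`

The pair shown is made of two reactions of a single class: from left to right as drawn, a 1,3-dipolar cycloaddition of an azomethine ylide to an alkyne each time.

The single change between the two structures lies in the alkyne: the methoxy member carries a methoxy group on C2 where the cyclopropyl member carries a cyclopropyl group. The left-hand side of each reaction holds two separate molecules. One is the ylide, in which C1 bears a vinyl group and is drawn double to N4, N4 bears a methyl group and a positive formal charge, and the methylene carbon C7 bears a negative formal charge. The other is the alkyne, with C2 and C5 joined by a triple bond and a hydrogen on C5. The right-hand side of each reaction holds one neutral molecule with a ring of five atoms: C1, N4, C7, C5 and C2. It has two bonds that the left-hand side lacks, C1-C2 and C7-C5. C1-N4 is drawn single there, and C2-C5 is drawn double. No pair of atoms bonded on the left-hand side is unbonded on the right-hand side. The methoxy group joins C2 through its oxygen, the cyclopropyl group through a ring carbon. On both sides of both reactions the changed group stands directly on C2, an atom whose bonds change, and on the right-hand side C2 is a ring atom next to C1.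

Neither the kind of energy nor the level changes: each number is an electronic reaction energy at B3LYP-D3(BJ)/def2-SVP; reaction energies are ranked with their signs, the more negative being the lower, and not ranked at 1.0 kcal/mol or less apart; both reaction energies are defined alike: the difference between the separate, relaxed molecules of the two sides, with the left-hand side subtracted; reactants and products keep their gas-phase structures, and the solvent model is applied to these in a single-point calculation.

The reaction energies in the gas phase are -87.3 kcal/mol (the methoxy member) and -77.0 kcal/mol (the cyclopropyl member): a difference of 10.3 kcal/mol, and the methoxy member lies lower.

The methoxy member's reaction energy in a conductor-like polarizable continuum model of toluene amounts to -84.6 kcal/mol, the cyclopropyl member's to -74.4 kcal/mol; the methoxy member's reaction energy is the lower of the two, by 10.2 kcal/mol.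

On paper, the cyclopropyl member's reaction forwards and the methoxy member's backwards add up to an exchange, whose energy is the cyclopropyl member's reaction energy less the methoxy member's.

The methoxy member's reaction energy shifts by +2.7 kcal/mol between the gas phase and the conductor-like model of toluene; the cyclopropyl member's shifts by +2.6 kcal/mol; the difference between the two changes by 0.1 kcal/mol, from +10.3 kcal/mol to +10.2 kcal/mol.

From 374 reactions of this class 545 pairs were formed and counted: one reaction energy shifts by 2.3 kcal/mol and a pair's difference by 0.4 kcal/mol (median sizes); in eight pairs out of ten the difference changes by 0.8 kcal/mol at most; ranking is possible in the gas phase for 468 pairs: in the conductor-like model of toluene the ranking comes out the same in 462, opposite in none, too close to call in 6; that count includes this pair.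

In the case of one more pair from this class, take the difference in the conductor-like model of toluene to be its value in the gas phase: within 0.8 kcal/mol of that value eight times out of ten; of the 468 ranked pairs the ranking survives in 462; the 0.4 kcal/mol of a difference compares with 2.3 kcal/mol for a reaction energy on its own: at least double; the counts compare one setting with the other and give no verdict on the continuum model.

Carried over unchanged, this pair's difference would be off by 0.1 kcal/mol, within the 0.8 kcal/mol allowed; the ranking is the same both times: the methoxy member lies lower in the gas phase and in the conductor-like model of toluene.

How often such an estimate holds was counted on some computed cases of the class; for further cases it may hold less often.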